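`CC(=O)[C@@]1(C)C[C@H:4]2[CH:2]=[N:7][C@:9]1(C)[N:5]=[N:3]2`

C9 carries a methyl group and is bonded to N5, to N7 and to a quaternary carbon that bears a second methyl group and an acetyl group. C4, the opposite bridgehead, carries one hydrogen and is bonded to N3, to C2 and to a methylene carbon, which links it to the same quaternary carbon. In the reactant `CC(=O)[C@@]1(C)C[C@H:4]2[CH:2]=[N:7][C@:9]1(C)[N:5]=[N:3]2`, C2 and N7 share a double bond, and so do N3 and N5, the azo unit that spans C4 and C9. In the step, C9-N5 and N3-C4 break, C9-N7 and C4-C2 rise to double bonds, and C2-N7 drops to a single bond. The pair N3 and N5 leaves as dinitrogen, `N#N`. The ring left behind, `CC(=O)[C@@]1(C)CC=CN=C1C`, has six atoms.

The forecaster reasoned that free dinitrogen and a conjugated remaining ring would give a large driving force. The transition state should therefore lie early. The breaking bonds should be stretched only in part at that point. The azo unit should still fall short of a triple bond. A single concerted stage was expected, with one transition state and no intermediate. The forecaster argued that the two bonds need not stretch in step. The forecaster reasoned that loosening C9-N5 would place electron deficiency or radical character on a tertiary centre beside the lone pair of N7. The forecaster judged N3-C4 less eager to stretch at the secondary carbon C4, so C9-N5 should lead and N3-C4 should follow. The forecaster thought that the weak carbon-nitrogen single bonds of the bridge should make the barrier low for a bond-breaking step.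

Energies and bond orders now enter. For the energies, barriers are counted from the minimum at the reactant end of the path; unless something else is named they are given in electronic energy, in the gas phase, at B3LYP-D3(BJ)/def2-SVP. For the bonds, the bond orders are of Wiberg's kind, in the IAO basis and the charges are IAO charges.

The place to look at near the reactant end of the path is the pair of bonds that holds the azo unit on the ring. 1% into the stretch of the path in which the bonds change, the electronic energy at B3LYP-D3(BJ)/def2-SVP in the gas phase stands at 1.2 kcal/mol above the minimum at the reactant end of the path; C9-N5 is 1.58 Å long (bond order 0.86), N3-C4 is 1.56 Å long (0.88).

How high is the pass that the molecule has to cross on its way to dinitrogen? The top of the climb has a barrier in electronic energy above the minimum at the reactant end of the path at B3LYP-D3(BJ)/def2-SVP in the gas phase that comes to 6.3 kcal/mol. Beside it stands a barrier in electronic energy above the minimum at the reactant end of the path at ωB97M-V/def2-TZVP//B3LYP-D3(BJ)/def2-SVP in the gas phase that comes to 9.5 kcal/mol. The blind forecast of 22.0 kcal/mol for the barrier in electronic energy above the minimum at the reactant end of the path at B3LYP-D3(BJ)/def2-SVP in the gas phase came out 15.7 kcal/mol too high.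

Where on the path does the summit stand? In the calculation, the transition state comes at 25% of the stretch of the path in which the bonds change. The blind forecast that the transition state would be early holds: judged by how far the bond changes have come, the transition state is early.

The next question concerns the two bonds of the bridge: does one of them move ahead of the other? At the saddle point, C9-N5 and N3-C4 are about equally far along at the transition state. Over the whole stretch, C9-N5 is half changed at 34% of the stretch of the path in which the bonds change, and N3-C4 is half changed at 34% of that stretch. The blind forecast that C9-N5 would change before N3-C4 along the path does not hold: along the path N3-C4 and C9-N5 change together.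

Concerning the shape of the path, the forecast that the path would run in one stage holds: along the path the bonds change in one stage.

Beyond the summit, attention stays on the same two bonds, now on the way toward free dinitrogen and the conjugated ring. 73% into the stretch of the path in which the bonds change, the electronic energy at B3LYP-D3(BJ)/def2-SVP in the gas phase stands at 14.1 kcal/mol below the minimum at the reactant end of the path; C9-N5 is 2.24 Å long (bond order 0.12), N3-C4 is 2.30 Å long (0.11).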